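Which bonds change in `C/[N+:7]([CH2-:8])=[CH:3]/C#N.C1CC1[C:5]#[CH:9]>>C[N:7]1[CH2:8][C:5](C2CC2)=[CH:9][C@@H:3]1C#N`, and what correction does the barrier of this step carry? As drawn, from left to right, this step is a 1,3-dipolar cycloaddition of an azomethine ylide to an alkyne. In the ylide, N7 carries the formal positive charge and a methyl group. It is double-bonded to C3, which bears one hydrogen and the cyano group, and singly bonded to C8, a methylene end with the formal negative charge. In the alkyne, C5 bears the cyclopropyl group and C9 is the terminal carbon with one hydrogen. The reacting atoms of the ylide are C3 and C8, with N7 between them; those of the alkyne are C9 and C5. Two bonds form: C3-C9 links the cyano-bearing carbon to the terminal alkyne carbon, and C8-C5 links the methylene end to the cyclopropyl-bearing carbon. C9-C5 drops to a double bond. New in the product is a five-membered ring containing nitrogen, with no formal charge left on N7 or C8. C3 is now a stereocentre, drawn with a defined configuration, and it is singly bonded to N7. In this class two molecules meet at the saddle point; its barriers here are measured from the separated molecules, at B3LYP-D3(BJ)/def2-SVP, gas phase, on that level's own geometries and harmonic frequencies. Vibrations keep half a quantum each even at absolute zero: the zero-point energy; its change on the way to the saddle point goes into the barrier. In electronic energy the barrier is 2.7 kcal/mol, with zero-point energy 4.0 kcal/mol: this step's correction comes to +1.3 kcal/mol. +1.2 kcal/mol is the median correction over 56 of the class's steps, and +0.9 kcal/mol to +1.5 kcal/mol holds four in five of them; the step told here lies inside that range. The rule to carry over: electronic barrier plus 1.2 kcal/mol gives the barrier with zero-point energy, within 0.3 kcal/mol for at least four in five counted steps. Checked on this step itself: 3.9 kcal/mol from the rule, 4.0 kcal/mol from the calculation, a distance of 0.1 kcal/mol, inside the margin.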